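In `C[S:9]C.CC(C)[C:1](=[O:8])[O:2][OH:4]>>C[S:9](C)=[O:4].CC(C)[C:1]([OH:8])=[O:2]`, the bonds to be made are S9-O4 and H4-O8, and the bonds to be broken are O4-H4 and O4-O2. The step drawn here, read from left to right, is an oxidation of a sulfide or thiophene at sulfur by a peracid. The sulfide `C[S:9]C` is dimethyl sulfide: S9 carries two methyl groups through two single bonds to carbon, has two lone pairs as drawn, and bears no formal charge. The peracid `CC(C)[C:1](=[O:8])[O:2][OH:4]` carries an isopropyl group on C1, the carbon of its carbonyl group, and that group is attached through its branching carbon, which bears two methyl groups and a hydrogen. C1 is doubly bonded to O8 and singly bonded to O2. O2 is joined to O4 by the single oxygen-oxygen bond of the peroxide unit, and O4 bears H4, which gives the chain C1, O2, O4, H4. O4 therefore holds two single bonds, one to O2 and one to H4, and O8 bears no hydrogen. Neither molecule contains a ring or carries a formal charge. Six named atoms take part: S9 from the sulfide, and C1, O8, O2, O4 and H4 from the peracid. The methyl groups on S9 and the isopropyl group on C1 stand outside the list of changing bonds. At O4, S9-O4 forms while O4-O2 breaks, and O4-H4 is lost as well. H4 is bound in the new bond H4-O8. At the carbon, O2-C1 rises to a double bond and C1-O8 drops to a single bond. In the sulfoxide `C[S:9](C)=[O:4]`, S9 now bears O4, drawn with a double bond, and in the carboxylic acid `CC(C)[C:1](=[O:2])[OH:8]`, C1 now bears a doubly bonded O2 and a hydroxyl group made of O8 and the former H4. Both barriers count from the separated molecules, at B3LYP-D3(BJ)/def2-SVP, with geometries and harmonic frequencies of that level, as ideal gases at 298.15 K and 1 atm each; in this class two molecules meet at the saddle point. From electronic to Gibbs free energy a barrier adds three changes: zero-point energy, thermal enthalpy, and entropy times minus the temperature. A correction of +10.1 kcal/mol leads from 4.5 kcal/mol in electronic energy to 14.6 kcal/mol in free energy. The entropy term alone comes to +10.3 kcal/mol: at the saddle point two molecules move as one unit, and free motion has turned into vibration. Over 69 counted reactions of the class: a median of +10.5 kcal/mol, +9.8 kcal/mol to +11.9 kcal/mol for four in five; here it lies inside that range. For a further reaction of the class: its electronic barrier plus 10.5 kcal/mol, margin 1.4 kcal/mol: enough in at least four of five counted reactions. For this reaction the sum is 15.0 kcal/mol, the computed barrier 14.6 kcal/mol: a gap of 0.4 kcal/mol, inside the margin.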